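Start with the groups that sit on and next to the reacting atoms, in the reaction as drawn: `C/[N:8]=[N+:4](\C)[N-:3]C(=O)C(F)(F)F.C=CC[CH:1]=[CH2:6]>>C=CC[C@@H:1]1[N:8](C)[N:4](C)[N:3](C(=O)C(F)(F)F)[CH2:6]1`. The step drawn here, read from left to right, is a 1,3-dipolar cycloaddition of an azimine to an alkene. What do you see on the azimine? Its three nitrogens form a chain: N8, N4, N3. N8 carries a methyl group and is double-bonded to N4. N4, the central atom, carries a second methyl group and the formal positive charge. N3, at the other end of the chain, carries the formal negative charge and is bonded to the carbonyl carbon of a trifluoroacetyl group. And the other partner? It is a chain of five carbons with a double bond at each end and a methylene group between them. Just one of those double bonds reacts, the one between C1 and C6. C6 is a methylene end with two hydrogens. C1 holds one hydrogen and an allyl group, whose own double bond stays untouched throughout the step. Which bonds change? Two bonds form: N8-C1 joins the methyl-bearing end of the azimine to the substituted alkene carbon, and N3-C6 joins the acylated end to the methylene end. N8-N4 drops to a single bond, and C1-C6 drops to a single bond. In the product a new five-membered ring runs through C1, N8, N4, N3 and C6, and no formal charge remains: N8 and N4 each bear a methyl group, N3 the trifluoroacetyl group, and C1, a new stereocentre, the allyl group and one hydrogen. On geometries from B3LYP-D3(BJ)/def2-SVP throughout: electronic energies in the gas phase, with barriers from the separated molecules. The path computed for this step runs through the endo saddle point. From B3LYP/def2-SVP to B3LYP-D3(BJ)/def2-SVP this step's barrier goes from 16.1 kcal/mol to 5.3 kcal/mol: by -10.8 kcal/mol. That move has a median of -10.3 kcal/mol in its class (162 steps computed alike) and runs from -11.6 kcal/mol to -8.5 kcal/mol in eight of ten: this step lies inside that span. A next step of this class computed alike: its barrier at B3LYP/def2-SVP plus the class's median, give or take 1.8 kcal/mol, is what to expect at B3LYP-D3(BJ)/def2-SVP: it held in eight of ten or more of these steps. For this step the sum is 5.8 kcal/mol and the barrier at B3LYP-D3(BJ)/def2-SVP 5.3 kcal/mol: 0.5 kcal/mol apart, within the allowance; with nothing added the two barriers lie 10.8 kcal/mol apart; this step is one of the 162 steps counted. On the same geometries the more reliable ωB97M-V/def2-TZVP gives this step a barrier of 14.8 kcal/mol.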